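Let us put `C[C:3](C)([N:4]=[C:7]=O)[N:8](C)C` on the board and read it slowly. C3 is a quaternary carbon: it carries two methyl groups, the dimethylamino nitrogen N8 and the isocyanate nitrogen N4. N4 is doubly bonded to C7, and C7 is doubly bonded to its oxygen. N8 has two methyl groups of its own. Next to it we draw the product, `C[C:3](C)=[N:4][C:7](=O)[N:8](C)C`. There the dimethylamino group sits on C7, which is now a carbonyl carbon between two nitrogens, and C3 keeps only its two methyl groups and N4.

Which bonds have to change between the two drawings? C3-N8 breaks. N8-C7 forms. C3-N4 rises to a double bond, and N4-C7 drops to a single bond. The four reacting atoms, N8, C3, N4 and C7, close a ring of four at the saddle point, so this is a shift of the amino group across N4.

What would one expect from the drawings alone? A forecaster who saw only the structures reasoned that N8 would attack C7 as a nucleophile. It reasoned that the isocyanate carbon should be a highly reactive electrophile, and that the lone pair on N8 should sit well placed for the attack. The forecaster therefore expected the new bond to be rather short at the saddle point and the old bond to be only moderately stretched. It also expected the forming bond to be the further along of the two in bond order. On the barrier, the forecaster thought that the four-membered arrangement and a build-up of separated charge would set the cost. It argued that amines should add to isocyanates with little intrinsic resistance, and that the two methyl groups on C3 should stabilise iminium character there. The barrier was thus expected to be moderate.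

Now the geometry at the saddle point. The calculation gives lengths of 2.07 Å for C3-N8 and 1.55 Å for N8-C7 at the transition state. On the breaking bond: the forecast of 1.78 Å for C3-N8 came out 0.29 Å too short. On the forming bond: the forecast of 1.62 Å for N8-C7 came out 0.07 Å too long, which counts as a hit.

How far has each bond come? Before we quote anything of that kind, a word on definitions: the charges are IAO charges and the bond orders are of Wiberg's kind, in the IAO basis, at B3LYP-D3(BJ)/def2-SVP on the data set's geometries. The calculation gives C3-N8 with a bond order of 0.40 at the transition state and N8-C7 with a bond order of 0.80. On the share of the change: C3-N8 has made 61% of its change in bond order, and N8-C7 has made 68% of its change in bond order. On the comparison of the two: the blind forecast that N8-C7 would be further along than C3-N8 at the transition state has the numbers leaning in its favour: they put N8-C7 ahead, though not by enough on every measure for a firm call. The two bonds on the other side of the ring come out as C3-N4 with a bond order of 1.31 at the transition state and N4-C7 with a bond order of 1.37.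

Where does the charge sit in this ring? The calculation finds C3 with a charge of 0.33 e, C7 with a charge of 0.46 e and N8 with a charge of -0.20 e.

Which side does this picture look like? On average, the two forming and breaking bonds have made 65% of their change in bond order on average. In the calculation's terms, the saddle point is late.

Only now do we ask about height, and for that we fix the convention: energies are given in electronic energy at B3LYP-D3/TZVP in the gas phase, unless something else is named, and a barrier is counted from the reactant as the data set optimised it on its own. The energies are the RGD1 data set's own, at B3LYP-D3/TZVP; the set assigned the saddle point to this reaction with a trained classifier and reports no path followed from it at a DFT level; bond orders and charges are ours, at B3LYP-D3(BJ)/def2-SVP on the data set's geometries. The data set lists this step in the opposite direction: the side told here as the reactant is the one that it lists as the product, and the barrier told here is counted from the data set's own energies of the saddle point and of that side.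

For the shift of the amino group the calculation gives a barrier in electronic energy at B3LYP-D3/TZVP in the gas phase (above the reactant as the data set optimised it on its own) that comes to 34.2 kcal/mol. On that number: the blind forecast of 27.0 kcal/mol for the barrier in electronic energy at B3LYP-D3/TZVP in the gas phase (above the reactant as the data set optimised it on its own) came out 7.2 kcal/mol too low.

How do the two sides compare? The calculation gives a -7.4 kcal/mol reaction energy in electronic energy at B3LYP-D3/TZVP in the gas phase (between the molecules of the two sides, each as the data set optimised it on its own). For the way back, from the product to the isocyanate, it gives a reverse barrier in electronic energy at B3LYP-D3/TZVP in the gas phase (above the product as the data set optimised it on its own) that comes to 41.6 kcal/mol.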